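Look at this step with me: `C[Si](C)(C)[C:8]1=[CH:4][C:6](C)(C)[S:5][CH:9]=[CH:2]1>>C[Si](C)(C)/[C:8]([CH:4]=[C:6](C)C)=[CH:2]/[CH:9]=[S:5]`. The forecaster thought of the carbon-sulfur bond in that ring as long and weak. Before we follow that thought, what can you read off the drawing yourself?

The ring of the starting material has six atoms. Walk round it: S5, C6, C4, C8, C2, C9 and back to S5. C6 is saturated and carries two methyl groups, and C8 carries the trimethylsilyl group. C4-C8 and C2-C9 are the two double bonds of the ring. Now compare the two sides of the arrow. S5-C6 breaks, C4-C8 and C2-C9 drop to single bonds, and C6-C4, C8-C2 and S5-C9 rise to double bonds. As drawn, from left to right, this step is a six-electron ring opening of a 2H-thiopyran, in which the bond from sulfur to the saturated ring carbon breaks, to an open-chain thiocarbonyl compound with a cis middle double bond.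

What did the forecaster make of all this? It reasoned that S5-C6 would have to stretch a long way before the electron shift could be complete. The forecaster argued that the two methyl groups on C6 should lower the cost of breaking S5-C6. The forecaster judged that the trimethylsilyl group on C8 would simply ride along. The forecaster mistook the new thiocarbonyl end, in fact a good π acceptor, for a poor acceptor of the electron shift, and so expected the open chain to lie above the ring. The forecaster concluded that an uphill step with a weak, long breaking bond should have a late transition state. The forecaster inferred a barrier and an S5-C6 distance at the transition state from the same reasoning.

Now turn to the calculation. The path has a single stage. Let us fix the terms for the energies: unless something else is named, barriers are counted from the minimum at the reactant end of the path and given in electronic energy with zero-point energy, in the gas phase, at ωB97M-V/def2-TZVP//B3LYP-D3(BJ)/def2-SVP. What separates the two ends of the path? The calculation gives a 23.0 kcal/mol reaction energy between the minima at the two ends of the path, in electronic energy with zero-point energy at ωB97M-V/def2-TZVP//B3LYP-D3(BJ)/def2-SVP in the gas phase.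

How high is the climb from the ring? The computed answer is a barrier of 30.7 kcal/mol above the minimum at the reactant end of the path, in electronic energy with zero-point energy at ωB97M-V/def2-TZVP//B3LYP-D3(BJ)/def2-SVP in the gas phase. The blind forecast of 28.0 kcal/mol for the barrier in electronic energy with zero-point energy above the minimum at the reactant end of the path at ωB97M-V/def2-TZVP//B3LYP-D3(BJ)/def2-SVP in the gas phase turned out 2.7 kcal/mol too low.

Next, what happens to the breaking bond? The optimised ring has an S5-C6 distance of 1.86 Å at the reactant end of the path. The saddle point has an S5-C6 distance of 2.62 Å at the transition state. The forecast of 2.35 Å for S5-C6 turned out 0.27 Å too short.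

Now for the electrons: by bond order is meant the Wiberg bond order in the IAO basis, by charge the IAO charge, at B3LYP-D3(BJ)/def2-SVP. Take the two atoms of the breaking bond. The reactant end of the path has 0.16 e on S5 at the reactant end of the path and -0.01 e on C6. The transition state has -0.07 e on S5 at the transition state and 0.12 e on C6.

How far have the bonds come at that point? The breaking bond stands at a bond order of 0.28 for S5-C6. S5-C6 has made 72% of its change in bond order. Around the ring you can read a bond order of 1.55 for S5-C9, a bond order of 1.46 for C6-C4 and a bond order of 1.42 for C8-C2. The two former ring double bonds show a bond order of 1.35 for C4-C8 and a bond order of 1.37 for C2-C9.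

And where on the path does the saddle point sit? The blind forecast that the transition state would be late holds: the saddle point is late.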